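Take stock of what sits on the reacting atoms in `[CH2:5]=[NH+:3][CH2-:7].CCC/[CH:4]=[CH:1]/C>>CCC[C@@H:4]1[CH2:7][NH:3][CH2:5][C@H:1]1C`. The three-atom unit carries no carbon groups at all: C5 and C7 are bare methylene ends, and the middle atom N3 holds a single hydrogen and a positive formal charge, with the negative charge drawn on C7. The alkene is drawn trans, with a methyl group on C1 and a propyl group on C4.

As drawn, from left to right, this step is a 1,3-dipolar cycloaddition of an azomethine ylide to an alkene.

The new bonds C5-C1 and C7-C4 form, and the product is a five-membered ring of four carbons and one nitrogen. C5-N3 drops to a single bond, and C1-C4 drops to a single bond. The methyl and propyl groups end up on neighbouring ring carbons, and the drawn charges are gone.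

How hard is the climb from the structures alone? The forecaster reasoned that a ylide with only hydrogens on it should be among the most reactive dipoles. It reasoned that the orbitals of this ylide should lie close to those of the alkene. The two alkyl groups on the alkene should make the climb a little harder than for a bare terminal alkene. For the whole reaction, the forecaster reasoned that two strong single bonds would replace two double-bond links, and that the separated charges would collapse into a neutral ring. The alkyl groups were thought to trim the energy release only slightly.

For the energies that follow, the level is ωB97M-V/def2-TZVP//B3LYP-D3(BJ)/def2-SVP in the gas phase, the energies are given in electronic energy and a barrier is counted from the separated molecules, unless something else is named. On this footing the calculation arrives at a barrier of 2.5 kcal/mol at ωB97M-V/def2-TZVP//B3LYP-D3(BJ)/def2-SVP in the gas phase, in electronic energy, above the separated molecules. As to the climb, the blind forecast of 9.0 kcal/mol for the barrier in electronic energy above the separated molecules at ωB97M-V/def2-TZVP//B3LYP-D3(BJ)/def2-SVP in the gas phase proved 6.5 kcal/mol too high.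

The same saddle point can be quoted in other kinds of energy. With zero-point energy included, the step has a barrier of 4.3 kcal/mol at ωB97M-V/def2-TZVP//B3LYP-D3(BJ)/def2-SVP in the gas phase, in electronic energy with zero-point energy, above the separated molecules. Enthalpy comes next, with a barrier of 3.5 kcal/mol at ωB97M-V/def2-TZVP//B3LYP-D3(BJ)/def2-SVP in the gas phase, in enthalpy, above the separated molecules.

The free energy of activation is the difference in Gibbs free energy between the saddle point and the starting molecules, the quantity that governs how fast a step runs at a given temperature.

In this kind of energy the step has a barrier of 16.0 kcal/mol at ωB97M-V/def2-TZVP//B3LYP-D3(BJ)/def2-SVP in the gas phase, in free energy (harmonic, 1 atm), above the separated molecules. A separate treatment of the low modes gives a barrier of 16.4 kcal/mol at ωB97M-V/def2-TZVP//B3LYP-D3(BJ)/def2-SVP in the gas phase, in free energy (low modes after Grimme, 1 atm), above the separated molecules. A change of standard state then leaves a barrier of 14.5 kcal/mol at ωB97M-V/def2-TZVP//B3LYP-D3(BJ)/def2-SVP in the gas phase, in free energy (low modes after Grimme, 1 M), above the separated molecules.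

So far each count began at the separated molecules. The two partners also form a complex at the reactant end of the path, and from there the calculation reaches a barrier of 5.9 kcal/mol at ωB97M-V/def2-TZVP//B3LYP-D3(BJ)/def2-SVP in the gas phase, in electronic energy, above the complex of the two partners. The same complex as the zero yields a barrier of 8.7 kcal/mol at ωB97M-V/def2-TZVP//B3LYP-D3(BJ)/def2-SVP in the gas phase, in free energy (low modes after Grimme, 1 atm), above the complex of the two partners. Counted from the complex of the two partners the barrier in electronic energy at B3LYP-D3(BJ)/def2-SVP in the gas phase is 4.1 kcal/mol higher than counted from the separated molecules. One caution: in a basis of this size each partner borrows the other's basis functions once the two are close, which lowers the complex and the transition state by a few kcal/mol against the separated molecules (basis-set superposition).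

Now for where the step leads. The path shows a reaction energy of -60.0 kcal/mol at B3LYP-D3(BJ)/def2-SVP in the gas phase, in electronic energy, between the minima at the two ends of the path. The step has a reaction energy of -68.0 kcal/mol at ωB97M-V/def2-TZVP//B3LYP-D3(BJ)/def2-SVP in the gas phase, in electronic energy, between the minima at the two ends of the path. The reaction shows a reaction energy of -71.5 kcal/mol at ωB97M-V/def2-TZVP//B3LYP-D3(BJ)/def2-SVP in the gas phase, in electronic energy, between the separate, relaxed molecules of the two sides. The blind forecast of -58.0 kcal/mol for the reaction energy in electronic energy between the separate, relaxed molecules of the two sides at ωB97M-V/def2-TZVP//B3LYP-D3(BJ)/def2-SVP in the gas phase proved 13.5 kcal/mol too high.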